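In `c1ccc([C:6]#[N+:4][CH2-:1])cc1.Brc1ccc([C:2]#[CH:3])cc1>>Brc1ccc([C:2]2=[CH:3][CH2:1][N:4]=[C:6]2c2ccccc2)cc1`, the bonds that have to be made are C6-C2 and C1-C3. C6 carries the phenyl ring, and C2 carries the bromophenyl ring. C1 is the methylene end of the chain C1, N4, C6, and C3 is the terminal carbon of the alkyne. C2-C3 and N4-C6 are each drawn as a triple bond on the left and as a double bond on the right. The two molecules become one, and the product contains a five-membered ring that holds one nitrogen atom. As drawn, from left to right, this step is a 1,3-dipolar cycloaddition of a nitrile ylide to an alkyne.

How high is the barrier of this step? How far does the figure move from one kind of energy to the next, and what do the treatment of low modes and the standard state do to it?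

The level is ωB97M-V/def2-TZVP//B3LYP-D3(BJ)/def2-SVP in the gas phase and the energies are given in electronic energy, unless something else is named; a barrier is counted from the separated molecules. The starting point is the bare electronic energy, where the step has a barrier of 7.5 kcal/mol in electronic energy above the separated molecules at ωB97M-V/def2-TZVP//B3LYP-D3(BJ)/def2-SVP in the gas phase. With the zero-point term included, the calculation places a barrier of 7.9 kcal/mol in electronic energy with zero-point energy above the separated molecules at ωB97M-V/def2-TZVP//B3LYP-D3(BJ)/def2-SVP in the gas phase on the step. Going from electronic energy to electronic energy with zero-point energy at B3LYP-D3(BJ)/def2-SVP in the gas phase moves the barrier, counted from the separated molecules, by 0.4 kcal/mol, which counts as about the same. Enthalpy comes next, and here the step has a barrier of 7.8 kcal/mol in enthalpy above the separated molecules at ωB97M-V/def2-TZVP//B3LYP-D3(BJ)/def2-SVP in the gas phase. Going from electronic energy to enthalpy at B3LYP-D3(BJ)/def2-SVP in the gas phase moves the barrier, counted from the separated molecules, by 0.3 kcal/mol, which counts as about the same.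

The free energy of activation is the difference in Gibbs free energy between the saddle point and the separated molecules, at a chosen temperature and standard state. For this step the harmonic treatment yields a barrier of 20.6 kcal/mol in free energy (harmonic, 1 atm) above the separated molecules at ωB97M-V/def2-TZVP//B3LYP-D3(BJ)/def2-SVP in the gas phase. Going from electronic energy to free energy (harmonic, 1 atm) at B3LYP-D3(BJ)/def2-SVP in the gas phase raises the barrier, counted from the separated molecules, by 13.1 kcal/mol. The low modes are a further choice within the free energy, and their treatment after Grimme yields a barrier of 21.8 kcal/mol in free energy (low modes after Grimme, 1 atm) above the separated molecules at ωB97M-V/def2-TZVP//B3LYP-D3(BJ)/def2-SVP in the gas phase. Going from electronic energy to free energy (low modes after Grimme, 1 atm) at B3LYP-D3(BJ)/def2-SVP in the gas phase raises the barrier, counted from the separated molecules, by 14.3 kcal/mol.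

The standard state is the remaining setting. With the harmonic treatment, the step then has a barrier of 18.7 kcal/mol in free energy (harmonic, 1 M) above the separated molecules at ωB97M-V/def2-TZVP//B3LYP-D3(BJ)/def2-SVP in the gas phase. With the low modes after Grimme, it has a barrier of 19.9 kcal/mol in free energy (low modes after Grimme, 1 M) above the separated molecules at ωB97M-V/def2-TZVP//B3LYP-D3(BJ)/def2-SVP in the gas phase.

Where does the step lead once the ring has closed? The path has a -81.8 kcal/mol reaction energy in electronic energy between the minima at the two ends of the path at B3LYP-D3(BJ)/def2-SVP in the gas phase. It also has a -88.0 kcal/mol reaction energy in electronic energy between the minima at the two ends of the path at ωB97M-V/def2-TZVP//B3LYP-D3(BJ)/def2-SVP in the gas phase.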